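`C[c:6]1[n:4][n:1][cH:5][n:10][n:7]1.COC[C:8](C)=[CH2:3]>>COC[C@@:8]1(C)[C@:6]2(C)[N:4]=[N:1][C@@H:5]([N:10]=[N:7]2)[CH2:3]1`

`C[c:6]1[n:4][n:1][cH:5][n:10][n:7]1.C[C:8](C)=[CH2:3]>>C[C@:6]12[N:4]=[N:1][C@H:5]([N:10]=[N:7]1)[CH2:3][C:8]2(C)C`

The pair shown is made of two reactions of a single class: each time, from left to right as drawn, a Diels-Alder reaction of an azine with an alkene or allene.

The methoxymethyl member and the methyl member start from one and the same azine, a six-membered ring running C6, N4, N1, C5, N10, N7, with a methyl group on C6 and a hydrogen on C5. Its partner on the left-hand side is in each case an alkene whose methylene end C3 is doubly bonded to C8, and C8 carries one methyl group in both. On the right-hand side of each reaction stands a single bicyclic molecule, with C5 and C6 as bridgeheads joined by three bridges of two atoms each: C3 and C8, N4 and N1, N7 and N10. The new bonds on that side are C6-C8 and C5-C3. No link between two atoms is lost outright. C8-C3 drops to a single bond. N4-N1 and N7-N10 rise to double bonds. C6-N4, C6-N7, N1-C5 and N10-C5 drop to single bonds. The one group that differs is the second substituent on C8: a methoxymethyl group, attached through its methylene carbon, in the methoxymethyl member, and a second methyl group in the methyl member. On each side that group stands directly on C8, an atom whose bonds change, and the oxygen of the methoxymethyl group lies one carbon away from C8.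

A difference of 1.0 kcal/mol or less is too close to call; above that, the lower reaction energy is the more negative or less positive one; the same structures, optimised at B3LYP-D3(BJ)/def2-SVP, are used for both kinds of energy, and the harmonic frequencies come from that level; neither the level nor the medium changes: each number is a reaction energy at B3LYP-D3(BJ)/def2-SVP in the gas phase; both reaction energies are defined alike: the difference between the separate, relaxed molecules of the two sides, with the left-hand side subtracted; the conditions behind a free energy are an ideal gas at 1 atm for each molecule, and 298.15 K; where two molecules become one, the free motion of two is traded for vibration in one, and the entropy so lost puts the reaction energy in free energy above the electronic one.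

Taken in electronic energy, the reaction energy is -21.3 kcal/mol in the methoxymethyl member's case and -19.8 kcal/mol in the methyl member's: a difference of 1.5 kcal/mol, and the methoxymethyl member lies lower.

The methoxymethyl member has a reaction energy of -1.6 kcal/mol in free energy, the methyl member one of 0.0 kcal/mol, so that the methoxymethyl member lies 1.6 kcal/mol lower.

The difference, the methyl member's reaction energy less the methoxymethyl member's, is what a formal exchange would cost or give: the methyl member's reaction forwards together with the methoxymethyl member's backwards.

The step from electronic energy to free energy changes the reaction energy of the methoxymethyl member by +19.7 kcal/mol and that of the methyl member by +19.8 kcal/mol; the difference was +1.5 kcal/mol and becomes +1.6 kcal/mol: a change of 0.1 kcal/mol.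

For this class the count runs over 319 pairs, which draw on 277 reactions: 0.6 kcal/mol is the median size of a difference's change, 18.9 kcal/mol that of a reaction energy's shift; in eight pairs out of ten the change is 1.1 kcal/mol or less; 233 pairs can be ranked in electronic energy, and in free energy the ranking is unchanged in 213, reversed in none and lost, as too close, in 20; this pair is one of the pairs counted for the class.

Looking ahead to the next pair of this class, take the difference in free energy to be its value in electronic energy: within 1.1 kcal/mol of that value eight times out of ten; the lower member stays the lower in 213 of 233 pairs that can be ranked; single reaction energies are shifted at least twice as much, 18.9 kcal/mol against 0.6 kcal/mol in the median; the counts compare one setting with the other and give no verdict on the harmonic treatment.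

The rule, applied to this pair, misses by 0.1 kcal/mol, within the 1.1 kcal/mol allowed; in electronic energy as in free energy, the lower reaction energy belongs to the methoxymethyl member.

How often such an estimate holds was counted on some computed cases of the class; for further cases it may hold less often.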